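I start with the diene as drawn: `Cl[C:1]1=[CH:7]C[CH:6]=[CH:5]1`. A chlorine sits on C1, right next to C7. C5 sits next to C6 and carries only hydrogen. The ring methylene stands between C6 and C7. Now the other partner: `C/[N:9]=[CH:4]/c1cccc(F)c1`. A methyl group sits on N9. A phenyl ring with a fluorine in the meta position sits on C4.

The whole step as drawn: `Cl[C:1]1=[CH:7]C[CH:6]=[CH:5]1.C/[N:9]=[CH:4]/c1cccc(F)c1>>C[N:9]1[C@H:6]2C[C@H:7]([C:1](Cl)=[CH:5]2)[C@H:4]1c1cccc(F)c1`.

As drawn, from left to right, this step is a hetero-Diels-Alder reaction of a diene with a heterodienophile.

I read off the changes. C7-C4 is a new bond. C6-N9 is a new bond. C1-C5 rises to a double bond. C7-C1 drops to a single bond. C5-C6 drops to a single bond. C4-N9 drops to a single bond. This path is the exo one, and its reacting atoms form a ring of six atoms at the transition state.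

Before any number, I ask what the structures alone would suggest. The forecaster reasoned that a neutral imine was a sluggish partner. The forecaster thought the methyl group and the aryl ring gave no strong activation. The forecaster thought the fluorine would make C4 a little more electrophilic. It reasoned that this would help only modestly. The forecaster argued that the chlorine would give a normal-demand cycloaddition no help. The forecaster judged the ring-locked diene to carry a low geometric cost. The forecaster expected a barrier clearly above that of a simple carbon dienophile. For the energy of the whole step, the forecaster reasoned that two pi bonds would become two sigma bonds. The forecaster thought the lost imine double bond was comparatively weak. The step should release energy.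

Now I need a real energy. What follows is electronic energy at ωB97M-V/def2-TZVP on geometries from B3LYP-D3(BJ)/def2-SVP in the gas phase, with each barrier counted from the separated molecules, wherever nothing else is named. The calculation places the saddle point at a 21.8 kcal/mol barrier above the separated molecules, in electronic energy at ωB97M-V/def2-TZVP//B3LYP-D3(BJ)/def2-SVP in the gas phase.

The blind forecast of 22.0 kcal/mol for the barrier in electronic energy above the separated molecules at ωB97M-V/def2-TZVP//B3LYP-D3(BJ)/def2-SVP in the gas phase lies 0.2 kcal/mol over the calculated value and counts as a hit.

I move the starting point next. The two partners can first settle into a complex, and I count from there. That start gives a 28.6 kcal/mol barrier above the complex of the two partners, in electronic energy at ωB97M-V/def2-TZVP//B3LYP-D3(BJ)/def2-SVP in the gas phase. Counted from the complex of the two partners the barrier in electronic energy at B3LYP-D3(BJ)/def2-SVP in the gas phase is 9.2 kcal/mol higher than counted from the separated molecules. One caution: in a basis of this size each partner borrows the other's basis functions once the two are close, which lowers the complex and the transition state by a few kcal/mol against the separated molecules (basis-set superposition).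

I keep that question closed and turn to the method. The structures stay put, and only the energy evaluation changes. On the geometries optimised at B3LYP-D3(BJ)/def2-SVP, the saddle point's and those of the minima on both sides, the barrier in electronic energy above the separated molecules in the gas phase comes to 16.9 kcal/mol at B3LYP-D3(BJ)/def2-SVP, 18.3 kcal/mol at M06-2X/6-31G(d), 13.8 kcal/mol at PBE0-D3(BJ)/def2-SVP and 21.8 kcal/mol at ωB97M-V/def2-TZVP. I take the shifts one at a time. From B3LYP-D3(BJ)/def2-SVP to M06-2X/6-31G(d)//B3LYP-D3(BJ)/def2-SVP the barrier, counted from the separated molecules, rises by 1.4 kcal/mol; both barriers are in electronic energy in the gas phase. On to the other one. From B3LYP-D3(BJ)/def2-SVP to PBE0-D3(BJ)/def2-SVP//B3LYP-D3(BJ)/def2-SVP the barrier, counted from the separated molecules, falls by 3.1 kcal/mol; both barriers are in electronic energy in the gas phase.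

Last, I ask where the step leads. The two sides show a -18.1 kcal/mol reaction energy between the separate, relaxed molecules of the two sides, in electronic energy at ωB97M-V/def2-TZVP//B3LYP-D3(BJ)/def2-SVP in the gas phase. The path shows a -11.2 kcal/mol reaction energy between the minima at the two ends of the path, in electronic energy at ωB97M-V/def2-TZVP//B3LYP-D3(BJ)/def2-SVP in the gas phase. The same path shows a -6.8 kcal/mol reaction energy between the minima at the two ends of the path, in electronic energy at B3LYP-D3(BJ)/def2-SVP in the gas phase.

The blind forecast of -20.0 kcal/mol for the reaction energy in electronic energy between the separate, relaxed molecules of the two sides at ωB97M-V/def2-TZVP//B3LYP-D3(BJ)/def2-SVP in the gas phase lies 1.9 kcal/mol under the calculated value and counts as a hit.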